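How high is the barrier for this loss of carbon dioxide, and which of the possible numbers do I quote?

Look first at what sits on the reacting atoms in `CC[C:5]1=[CH:8][CH2:2][C:1](=O)[O:7][C@@H:6]1C>>CC/[C:5]([CH:8]=[CH2:2])=[CH:6]/C.O=[C:1]=[O:7]`. C5 bears the ethyl group and C6 bears the methyl group. C6 is also joined to the ring oxygen O7. C1 is the carbonyl carbon of the ester group, and C2 is the methylene next to it. C8 carries one hydrogen and is doubly bonded to C5, and these atoms make up a ring of six.

As drawn, from left to right, this step is a retro-hetero-Diels-Alder loss of carbon dioxide from a 3,6-dihydro-2-pyranone to a diene.

C2-C1 and C6-O7 break. C2-C8, C5-C6 and O7-C1 each rise to a double bond, and C8-C5 drops to a single bond.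

From these structures one would expect both sigma bonds to be partly broken at the saddle point. The forecaster reasoned that neither breaking bond would be weak. It thought the ethyl and methyl groups and the emerging conjugation should trim the barrier only a little. The forecaster concluded that the climb should resemble that of other steps breaking two sigma bonds at once. For the reaction energy, the forecaster weighed two gains against two losses. It expected the stability of carbon dioxide and the new conjugation of the diene to work against the lost sigma bonds and the lost ester delocalisation. It expected the step to end uphill on electronic energy.

Now we need a convention: barriers are counted from the reactant at its lowest located minimum; unless something else is named they are given in electronic energy, in the gas phase, at ωB97M-V/def2-TZVP//B3LYP-D3(BJ)/def2-SVP.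

The calculation places the saddle point at a barrier of 50.7 kcal/mol in electronic energy above the reactant at its lowest located minimum at ωB97M-V/def2-TZVP//B3LYP-D3(BJ)/def2-SVP in the gas phase.

The blind forecast of 47.0 kcal/mol for the barrier in electronic energy above the reactant at its lowest located minimum at ωB97M-V/def2-TZVP//B3LYP-D3(BJ)/def2-SVP in the gas phase came out 3.7 kcal/mol too low.

That is only the first rung of a ladder of energies. The next rung is a barrier of 48.0 kcal/mol in electronic energy with zero-point energy above the reactant at its lowest located minimum at ωB97M-V/def2-TZVP//B3LYP-D3(BJ)/def2-SVP in the gas phase. One rung on stands a barrier of 48.3 kcal/mol in enthalpy above the reactant at its lowest located minimum at ωB97M-V/def2-TZVP//B3LYP-D3(BJ)/def2-SVP in the gas phase.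

The free energy of activation is the free-energy difference between the saddle point and the reactant, the quantity that governs the rate in transition-state theory. Its first form here is a barrier of 47.8 kcal/mol in free energy (harmonic, 1 atm) above the reactant at its lowest located minimum at ωB97M-V/def2-TZVP//B3LYP-D3(BJ)/def2-SVP in the gas phase. The low modes come next, with a barrier of 47.8 kcal/mol in free energy (low modes after Grimme, 1 atm) above the reactant at its lowest located minimum at ωB97M-V/def2-TZVP//B3LYP-D3(BJ)/def2-SVP in the gas phase. The standard state comes last, with a barrier of 47.8 kcal/mol in free energy (harmonic, 1 M) above the reactant at its lowest located minimum at ωB97M-V/def2-TZVP//B3LYP-D3(BJ)/def2-SVP in the gas phase and a barrier of 47.8 kcal/mol in free energy (low modes after Grimme, 1 M) above the reactant at its lowest located minimum at ωB97M-V/def2-TZVP//B3LYP-D3(BJ)/def2-SVP in the gas phase.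

The starting point of the count is a choice too, as the path has its own minimum at its reactant end. There the calculation has a barrier of 50.3 kcal/mol in electronic energy above the minimum at the reactant end of the path at ωB97M-V/def2-TZVP//B3LYP-D3(BJ)/def2-SVP in the gas phase.

The step ends in the diene and carbon dioxide. The path closes with a reaction energy in electronic energy between the minima at the two ends of the path at ωB97M-V/def2-TZVP//B3LYP-D3(BJ)/def2-SVP in the gas phase that comes to 4.1 kcal/mol. Beside it stands a reaction energy in electronic energy between the minima at the two ends of the path at B3LYP-D3(BJ)/def2-SVP in the gas phase that comes to 2.4 kcal/mol. The remaining figure is a reaction energy in electronic energy between the separate, relaxed molecules of the two sides at ωB97M-V/def2-TZVP//B3LYP-D3(BJ)/def2-SVP in the gas phase that comes to 5.9 kcal/mol.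

The blind forecast of 7.0 kcal/mol for the reaction energy in electronic energy between the separate, relaxed molecules of the two sides at ωB97M-V/def2-TZVP//B3LYP-D3(BJ)/def2-SVP in the gas phase came out 1.1 kcal/mol too high, which counts as a hit.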